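Which groups sit on the reacting atoms of `CC(C)COC(=O)[N:9]=[S@@:6](C)[CH2:1][CH3:4]>>[CH2:4]=[CH2:1].CC(C)COC(=O)[NH:9][S:6]C`? The left side holds one molecule, `[CH3:4][CH2:1][S@:6](C)=[N:9]C(=O)OCC(C)C`: S6 bears a methyl group and an ethyl group and is doubly bonded to N9, and N9 bears an isobutoxycarbonyl group.

The step drawn here, read from left to right, is a syn elimination of a sulfilimine over five centres, the nitrogen taking the beta hydrogen, giving an alkene and a sulfenamide.

Which atoms of the ethyl group take part? C1 is its methylene carbon, joined to S6 and carrying two hydrogens. C4 is its methyl carbon, and H4 is one of the three hydrogens on C4.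

What stands on the right side? There are two molecules: ethene, `[CH2:4]=[CH2:1]`, made up of C4 and C1 with their hydrogens, and the sulfenamide `C[S:6][NH:9]C(=O)OCC(C)C`. In the sulfenamide, N9 bears the former H4, and S6 has the methyl group as its other partner.

Which bonds are new and which are gone? H4-N9 forms, while H4-C4 breaks: H4 passes from C4 to N9. C1-S6 breaks as well. C4-C1 rises to a double bond. The sulfur-nitrogen bond is drawn double on the left and single on the right. S6 carries a stereo mark on the left and none on the right.

Each reaction energy is taken between the separate, relaxed molecules of the two sides; the energies are electronic, in the gas phase; one set of geometries, optimised at B3LYP-D3(BJ)/def2-SVP, serves both levels.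

The reaction energy of this step is -5.4 kcal/mol at B3LYP-D3(BJ)/def2-SVP, -0.9 kcal/mol at ωB97M-V/def2-TZVP: the reaction energy shifts by +4.5 kcal/mol.

Over 95 counted steps of this class, the median shift is +4.6 kcal/mol and eight of ten fall between +3.8 kcal/mol and +5.8 kcal/mol; this step, one of those counted, lies inside that span.

For a further step in this class, its reaction energy at B3LYP-D3(BJ)/def2-SVP plus 4.6 kcal/mol stands for the one at ωB97M-V/def2-TZVP, with a margin of 1.2 kcal/mol, as far as that span reaches from the median; that margin is on the change of level alone.

This step by the rule: -5.4 kcal/mol plus 4.6 kcal/mol comes to -0.8 kcal/mol, where ωB97M-V/def2-TZVP gives -0.9 kcal/mol, a gap of 0.1 kcal/mol, inside the margin; if the 4.6 kcal/mol is left out, the gap comes to 4.5 kcal/mol.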